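Notes on this step, forecast first, calculation second. The forecaster could see the structures, the bonds that change, the level, the medium and what was asked, but no number of the calculation. The reaction as drawn is `COC(C[C:7]#[CH:2])OC.C[BH:5]C>>COC(C/[CH:7]=[CH:2]/[B:5](C)C)OC`. As drawn, from left to right, this step is a hydroboration of an alkyne by a free monomeric borane, boron and hydrogen adding to one side over four centres. Partner A is `[CH:2]#[C:7]CC(OC)OC`, which bears C2 and C7, and partner B is `C[BH:5]C`, which bears H5 and B5.

Reading the drawing, starting with partner A. C2 is the terminal alkyne carbon and still carries its hydrogen. C7 is the inner alkyne carbon, joined to a methylene group, and that methylene leads on to a carbon with two methoxy groups. In partner B, boron B5 carries two methyl groups and the hydrogen H5. Two bonds form and one breaks: C2-B5 forms, C7-H5 forms, B5-H5 breaks. So boron ends up on the terminal carbon and H5 on the inner one, and the triple bond between them is drawn as a double bond in the product.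

What would someone with only this in hand say? The forecaster reasoned that the addition should be strongly exothermic, since a weak pi bond and the boron-hydrogen bond would be traded for a strong boron-carbon bond and a strong carbon-hydrogen bond. It concluded that the saddle point should come early, with the two new bonds still long. The forecaster judged the monomeric borane to be very reactive. It expected the interaction of electrophilic boron with the alkyne to develop before much hydride transfer. From these two points it inferred a figure for the barrier above the separated molecules. It pictured C2-B5 partly formed at the saddle point, and it expected C7-H5 to trail behind.

Now the calculation, one item at a time: geometry, then bond orders, then charges, with the energies kept for the end. The transition state has a single imaginary frequency of 341i cm-1. Of the stretching of the three forming and breaking bonds in the imaginary mode, C7-H5 makes up 87%. For the bond to boron, of the stretching of the three forming and breaking bonds in the imaginary mode, C2-B5 makes up 12%.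

Three lengths matter, one for each bond on the drawn list. Start with the bond to boron. The path finishes with C2-B5 measuring 1.56 Å at the product end of the path, and the optimised structure of the saddle region has C2-B5 measuring 1.76 Å at the transition state. The forecast of 1.85 Å for C2-B5 was 0.09 Å too long, which counts as a hit.

The other new bond goes to the inner carbon. The path finishes with C7-H5 measuring 1.10 Å at the product end of the path, and the calculation has C7-H5 measuring 1.85 Å at the transition state. The forecast of 1.70 Å for C7-H5 was 0.15 Å too short.

The third bond is the one that breaks. Here the calculation has B5-H5 measuring 1.22 Å at the reactant end of the path, then B5-H5 measuring 1.25 Å at the transition state.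

Lengths alone leave open how far each bond has come. Bond orders are Wiberg bond orders in the IAO basis and charges are IAO charges, at B3LYP-D3(BJ)/def2-SVP. The structure carries a bond order of 0.57 for C2-B5 at the transition state, a bond order of 0.12 for C7-H5 and a bond order of 0.76 for B5-H5. The drawn triple bond shows a bond order of 2.28 for C2-C7. C2-B5 has made 51% of its change in bond order, and C7-H5 has made 13% of its change in bond order. B5-H5 has made 21% of its change in bond order. The three forming and breaking bonds have made 29% of their change in bond order on average. The blind forecast that the transition state would be early holds: the transition state is early.

Then the sequence along the path. Along the path the bonds change in one stage, and along the path C2-B5 changes before C7-H5. At the transition state, C7-H5 is less advanced than C2-B5, and C2-B5 is further along than B5-H5 at the transition state. The step carries a synchronicity of 0.60 at the transition state.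

Which way could charge move between the two molecules, going by the orbitals? The gap from the HOMO of partner A to the LUMO of partner B at B3LYP-D3(BJ)/def2-SVP, 6.6 eV, is smaller than the gap from the HOMO of partner B to the LUMO of partner A at B3LYP-D3(BJ)/def2-SVP, 9.4 eV. Partner A has given up 0.25 e of charge at the transition state, and partner B has taken up 0.25 e of charge at the transition state. Atom by atom, boron has B5 with a charge of 0.21 e at the reactant end of the path, then B5 with a charge of 0.03 e at the transition state. The inner alkyne carbon has C7 with a charge of 0.00 e at the reactant end of the path, then C7 with a charge of 0.12 e at the transition state.

Energies now. Unless something else is named, an energy here is an enthalpy at M06-2X/def2-TZVP on geometries from B3LYP-D3(BJ)/def2-SVP in the gas phase, and a barrier is counted from the separated molecules. What does it cost to bend each partner into its shape? The electronic distortion energy of partner A at B3LYP-D3(BJ)/def2-SVP in the gas phase, 7.6 kcal/mol, is smaller than that of partner B, 20.4 kcal/mol. And what comes back once the bent partners interact? The calculation has an electronic interaction energy of -28.7 kcal/mol between the two distorted partners at the transition state at B3LYP-D3(BJ)/def2-SVP in the gas phase.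

Two energies are still open, the whole step and the climb. Across the whole step there is a -44.9 kcal/mol reaction energy in enthalpy between the separate, relaxed molecules of the two sides at M06-2X/def2-TZVP//B3LYP-D3(BJ)/def2-SVP in the gas phase. For the climb itself, the path has a 3.2 kcal/mol barrier in enthalpy above the separated molecules at M06-2X/def2-TZVP//B3LYP-D3(BJ)/def2-SVP in the gas phase. The blind forecast of 7.0 kcal/mol for the barrier in enthalpy above the separated molecules at M06-2X/def2-TZVP//B3LYP-D3(BJ)/def2-SVP in the gas phase was 3.8 kcal/mol too high.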